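The bonds to make and break can be read from `O=[C:2]=[CH:4]Br.C1C[CH:1]=[CH:6]O1>>O=[C:2]1[C@H:4](Br)[C@H:1]2CCO[C@@H:6]12`: C4-C1 and C2-C6 form, C4-C2 drops to a single bond, and C6-C1 drops to a single bond. The step drawn here, read from left to right, is a [2+2] cycloaddition of a ketene with an alkene to a cyclobutanone. On the left stands the ketene `O=[C:2]=[CH:4]Br`, in which C2 is double-bonded to both its oxygen and C4, and C4 carries one bromine and one hydrogen. Its partner `[CH:1]1=[CH:6]OCC1` is a five-membered ring with one oxygen, and C6-C1 is the ring's double bond. C6 is bonded to the ring oxygen and one hydrogen, C1 to a ring methylene and one hydrogen. On the right, `O=[C:2]1[C@H:4](Br)[C@H:1]2CCO[C@@H:6]12` has a four-membered ring of C2, C4, C1 and C6, fused to the five-membered ring along C6-C1. C2 is the ketone carbon of that ring, flanked by C4 with its bromine and C6 with the ring oxygen. The product is drawn with a defined configuration at C4, C1 and C6. The energies are electronic, in the gas phase; by reaction energy is meant the difference between the separate, relaxed molecules of the two sides; one set of geometries, optimised at B3LYP-D3(BJ)/def2-SVP, serves both levels. The reaction energy of this step is -22.9 kcal/mol at B3LYP/def2-SVP, -29.5 kcal/mol at B3LYP-D3(BJ)/def2-SVP, a shift of -6.6 kcal/mol. Within the class, over 85 counted steps, shifts run from -7.5 kcal/mol to -5.0 kcal/mol in eight cases of ten, with a median of -6.2 kcal/mol; this step, one of those counted, lies inside that span. Given a further step of the class, take 6.2 kcal/mol off the value at B3LYP/def2-SVP, and the result estimates that step's reaction energy at B3LYP-D3(BJ)/def2-SVP, allowing 1.3 kcal/mol (how far that span reaches from its median); it is the shift's spread that the margin measures: how near either level comes to the true value is another matter. This step by the rule: -22.9 kcal/mol less 6.2 kcal/mol comes to -29.1 kcal/mol, where B3LYP-D3(BJ)/def2-SVP gives -29.5 kcal/mol, 0.4 kcal/mol away, inside the margin.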